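Look at the starting molecule with me, `CC(C)O[C:4]#[C:8][CH2:6][O:9][CH:5]=[CH2:2]`, and read off what sits where. C4 and C8 are the two carbons of a triple bond, and C4 carries an isopropoxy group. C8 is joined to the methylene carbon C6, and C6 is bonded to the oxygen O9. On the other side of O9 stands a vinyl group, made of C5 and the terminal methylene carbon C2.

Now look at the product, `CC(C)O[C:4]([CH2:2][CH:5]=[O:9])=[C:8]=[CH2:6]`. What has to happen to get there? C2-C4 forms, and O9-C6 breaks. Around these two events the multiple bonds change places. C5-O9 rises to a double bond and gives an aldehyde, while C2-C5 drops to a single bond. C6-C8 rises to a double bond, and C8-C4 drops to a double bond, so the three carbons C4, C8 and C6 end up as an allene that still bears the isopropoxy group on C4.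

How many atoms take part? Count them: C2, C5, O9, C6, C8, C4. At the saddle point these reacting atoms form a ring of six atoms.

The saddle point and the minima on both sides were optimised at B3LYP-D3(BJ)/def2-SVP, and every other level named below is an energy evaluated on those structures. You need one convention before any energy appears: unless something else is named, an energy here is an electronic energy at B3LYP-D3(BJ)/def2-SVP in the gas phase, and a barrier is counted from the reactant at its lowest located minimum.

Two questions are open. How high is the barrier of this step, and how far does the answer differ from one level to the next? As for the heights, keeping the structures of the saddle point and of the minima on both sides as B3LYP-D3(BJ)/def2-SVP gave them, the barrier in electronic energy above the reactant at its lowest located minimum in the gas phase is 25.5 kcal/mol at B3LYP-D3(BJ)/def2-SVP, 30.3 kcal/mol at M06-2X/6-311+G(d,p), 30.0 kcal/mol at M06-2X/6-31G(d), 26.0 kcal/mol at PBE0-D3(BJ)/def2-TZVP and 30.2 kcal/mol at ωB97X-D/def2-TZVP.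

What does the step give back once the product is reached? At the geometry's own level the computed result is a reaction energy of -27.8 kcal/mol in electronic energy between the separate, relaxed molecules of the two sides at B3LYP-D3(BJ)/def2-SVP in the gas phase. The same quantity comes out as a reaction energy of -25.1 kcal/mol in electronic energy between the separate, relaxed molecules of the two sides at M06-2X/6-311+G(d,p)//B3LYP-D3(BJ)/def2-SVP in the gas phase. With the other basis set you get a reaction energy of -25.4 kcal/mol in electronic energy between the separate, relaxed molecules of the two sides at M06-2X/6-31G(d)//B3LYP-D3(BJ)/def2-SVP in the gas phase. Next stands a reaction energy of -27.6 kcal/mol in electronic energy between the separate, relaxed molecules of the two sides at PBE0-D3(BJ)/def2-TZVP//B3LYP-D3(BJ)/def2-SVP in the gas phase. The remaining level yields a reaction energy of -27.6 kcal/mol in electronic energy between the separate, relaxed molecules of the two sides at ωB97X-D/def2-TZVP//B3LYP-D3(BJ)/def2-SVP in the gas phase.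

Now set each barrier against that of the geometry's own level, in the same order. In electronic energy in the gas phase, the change from B3LYP-D3(BJ)/def2-SVP to M06-2X/6-311+G(d,p)//B3LYP-D3(BJ)/def2-SVP raises the barrier, counted from the reactant at its lowest located minimum, by 4.8 kcal/mol. In electronic energy in the gas phase, the change from B3LYP-D3(BJ)/def2-SVP to M06-2X/6-31G(d)//B3LYP-D3(BJ)/def2-SVP raises the barrier, counted from the reactant at its lowest located minimum, by 4.5 kcal/mol. In electronic energy in the gas phase, the change from B3LYP-D3(BJ)/def2-SVP to PBE0-D3(BJ)/def2-TZVP//B3LYP-D3(BJ)/def2-SVP moves the barrier, counted from the reactant at its lowest located minimum, by 0.5 kcal/mol, which counts as about the same. In electronic energy in the gas phase, the change from B3LYP-D3(BJ)/def2-SVP to ωB97X-D/def2-TZVP//B3LYP-D3(BJ)/def2-SVP raises the barrier, counted from the reactant at its lowest located minimum, by 4.8 kcal/mol.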